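`Cl[C:7]([CH:2]=[CH2:3])=[CH2:1].O=C/[CH:6]=[CH:4]/Cl`

On seeing the two structures, the forecaster thought of a ring closure in which both new bonds are made in one event. The structures as drawn allow that reading. A chain of four carbons, C1, C7, C2 and C3, meets a pair of carbons, C6 and C4. C3-C4 forms and C1-C6 forms, so the product is a six-membered carbocycle. Who is who needs settling at once: partner A is `[CH2:3]=[CH:2][C:7](=[CH2:1])Cl`, which bears C1, C2, C3 and C7, and partner B is `O=C/[CH:6]=[CH:4]/Cl`, which bears C4 and C6.

Which end of the two-carbon unit would bond more tightly at the saddle point? The forecaster reasoned that the aldehyde group next to C6 polarises the alkene toward C4. It reasoned that C4 should therefore be the electrophilic site. The bond to C4 was expected to be the shorter of the two new contacts, and the bond to C6 was expected to be the longer one. The forecaster thought that the chlorine on C4 would temper this difference, and that it would not reverse it.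

How high would the barrier be? The forecaster argued that the chlorine on C7 should leave the four-carbon unit only weakly nucleophilic. It reasoned that the larger frontier coefficient should sit on C1. The forecaster judged that the pairing of C1 with C6 would be the less favourable electronic match, so the barrier was expected to be raised by it. It assumed that the exo shape would cost some stabilising contact with the carbonyl group. It also expected a cost from bringing two free molecules into one.

Where along the way would the saddle point sit? The forecaster reasoned that both contacts would still be longer than a full bond, and it concluded that the transition state should be central.

Now the calculation, beginning with geometry. The reacting atoms form a ring of six atoms, in the exo shape, with the aldehyde carbonyl group s-cis to the C4-C6 double bond. The optimised saddle point has C3-C4 measuring 2.10 Å at the transition state. On this contact, the forecast of 2.15 Å for C3-C4 was 0.05 Å too long, which counts as a hit. For scale, the finished ring shows C3-C4 measuring 1.53 Å at the product end of the path.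

What of the other contact? In the same saddle-point structure one finds C1-C6 measuring 2.44 Å at the transition state. The forecast of 2.38 Å for C1-C6 was 0.06 Å too short, which counts as a hit. The motion across the saddle point is described by a single imaginary frequency of 465i cm-1, and C3-C4 makes up 67% of the stretching of the two forming bonds in the imaginary mode.

Does charge pass between the two molecules? Two words need fixing beforehand: by bond order is meant the Wiberg bond order in the IAO basis, by charge the IAO charge, at B3LYP-D3(BJ)/def2-SVP. With that settled, partner A has given up 0.12 e of charge at the transition state. The frontier orbitals give the direction a background, since the gap from the HOMO of partner A to the LUMO of partner B at B3LYP-D3(BJ)/def2-SVP, 4.5 eV, is smaller than the gap from the HOMO of partner B to the LUMO of partner A at B3LYP-D3(BJ)/def2-SVP, 6.1 eV.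

What does the climb cost? A convention comes before any energy: what follows is free energy (harmonic, 1 M) at PBE0-D3(BJ)/def2-TZVP on geometries from B3LYP-D3(BJ)/def2-SVP in the gas phase wherever nothing else is named, with each barrier counted from the separated molecules. Bending the two molecules into their saddle-point shapes has its price, and the electronic distortion energy of partner A at B3LYP-D3(BJ)/def2-SVP in the gas phase, 18.8 kcal/mol, is larger than that of partner B, 12.3 kcal/mol. Set against this stands an electronic interaction energy of -18.7 kcal/mol between the two distorted partners at the transition state at B3LYP-D3(BJ)/def2-SVP in the gas phase. In free energy, the calculation arrives at a barrier in free energy (harmonic, 1 M) above the separated molecules at PBE0-D3(BJ)/def2-TZVP//B3LYP-D3(BJ)/def2-SVP in the gas phase that comes to 26.9 kcal/mol. As to that height, the blind forecast of 29.0 kcal/mol for the barrier in free energy (harmonic, 1 M) above the separated molecules at PBE0-D3(BJ)/def2-TZVP//B3LYP-D3(BJ)/def2-SVP in the gas phase was 2.1 kcal/mol too high. The ring closure as a whole has a reaction energy in free energy (harmonic, 1 M) between the separate, relaxed molecules of the two sides at PBE0-D3(BJ)/def2-TZVP//B3LYP-D3(BJ)/def2-SVP in the gas phase that comes to -32.9 kcal/mol.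

How far have the new bonds come at the top? By the bond orders, C3-C4 has made 42% of its change in bond order at the transition state, and C1-C6 has made 28% of its change in bond order. Over both contacts, the two forming bonds have made 35% of their change in bond order on average. Regarding the place of the saddle point on the path, the blind forecast that the transition state would be central does not hold: the transition state is early.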